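`FC(F)(F)[C:7]#[N+:2][O-:4].CN(C)/[CH:1]=[CH:8]/C#N`

The ring to keep in view is the one the reacting atoms form at the saddle point: five atoms, C7, N2, O4, C8 and C1, in the step `FC(F)(F)[C:7]#[N+:2][O-:4].CN(C)/[CH:1]=[CH:8]/C#N>>CN(C)[C@H:1]1[C:7](C(F)(F)F)=[N:2][O:4][C@@H:8]1C#N`. In `[O-:4][N+:2]#[C:7]C(F)(F)F` the chain runs C7, N2, O4. C7 carries the trifluoromethyl group and is triple-bonded to N2, N2 bears a formal plus charge, and O4 bears a formal minus charge on its single bond to N2. The two ends of that chain, C7 and O4, are the atoms that take on new bonds. The other partner, `CN(C)/[CH:1]=[CH:8]/C#N`, has one carbon-carbon double bond, C1-C8, drawn trans. C1 carries the dimethylamino group, C8 carries the cyano group, and each of the two holds one hydrogen. Which end goes to which? The product `CN(C)[C@H:1]1[C:7](C(F)(F)F)=[N:2][O:4][C@@H:8]1C#N` answers that as drawn: C7 is joined to C1, the carbon with the dimethylamino group, and O4 is joined to C8, the carbon with the cyano group. So two bonds form, C7-C1 and O4-C8, in the same step, and a ring closes. Walk round that product ring: C1, C7, N2, O4, C8 and back to C1, five members. C7-N2 drops to a double bond, and C1-C8 drops to a single bond. Count neighbours to see it: C7 goes from two neighbours to three, C1 and C8 from three to four, O4 from one to two, while N2 keeps two. N2 and O4 stay joined by a single bond as drawn, and the formal charges on them are gone in the product. Nothing leaves: every heavy atom of both partners ends up in the product, and no hydrogen moves. The cyano group's own triple bond and the three carbon-fluorine bonds stay as drawn. How high is the saddle point of this step?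

Energies are electronic, at B3LYP-D3(BJ)/def2-SVP; the barrier is counted from the complex of the two partners; each number in a solvent rests on single points at the gas-phase geometries and is set against the gas phase; 0.5 kcal/mol or less counts as about the same. The calculation finds a barrier of 20.2 kcal/mol in the gas phase. In the conductor-like model acetonitrile raises the barrier by 1.7 kcal/mol and toluene raises it by 0.8 kcal/mol. In SMD acetonitrile raises the barrier by 2.0 kcal/mol and toluene raises it by 1.9 kcal/mol. The trifluoromethyl group on C7 and the cyano group on C8 take on no new bond in this step. The two continuum models part most for toluene: SMD gives a barrier 1.1 kcal/mol higher than the conductor-like model. Charges are IAO charges. The labelled atoms as drawn are C7, N2, O4, C1 and C8; at them C7-C1 and O4-C8 form, C7-N2 drops to a double bond, C1-C8 drops to a single bond, and O4-N2 is drawn single on both sides. The labelled atoms bear 0.30 e less charge, whatever its sign, at the transition state than at the reactant end of the path. Of every 100 steps computed alike whose labelled atoms bear over 0.10 e less charge, signs aside, at the transition state, acetonitrile in the conductor-like model lowers the barrier in 31, leaves it about the same in 36 and raises it in 33: this step is one of the 33 with the higher barrier; in SMD acetonitrile raises this step's barrier.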